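The bonds to be made and broken can be read from `O1[C@H]2[C@@H]3[C@H]2[O:4][CH2:5][C@H]13>>O1[C@H]2[C@@H]3[C@H]2[O+:4]=[C-:5][C@H]13.[H][H]`: H5a-H5b forms, C5-H5a and C5-H5b break, and C5-O4 rises to a double bond. The steps of its class are taken from two public data sets and computed anew: those in which the same pattern of bonds between the same elements forms, breaks and changes in order.

The reactant `[CH2:5]1[O:4][C@H]2[C@H]3O[C@@H]1[C@H]32` is a saturated tricycle whose skeleton holds five carbons and two oxygens, with no formal charge and no multiple bond anywhere. Three of the carbons make up a cyclopropane ring. One of them carries O4, a second carries the unlabelled oxygen, and the third is bonded to the remaining ring methine carbon. That methine carbon closes two further rings: through the unlabelled oxygen it completes a four-membered ring, an oxetane, and through C5 and O4 a five-membered ring.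

C5 is the sole methylene carbon of the molecule. It bears H5b and H5a, and its two other neighbours are O4 and that methine carbon. Each of the other four carbons bears one hydrogen. O4 has carbon on both sides: C5 and a cyclopropane carbon. The two departing hydrogens sit on one carbon, and they emerge as one molecule, dihydrogen, `[H][H]`.

What is new in the product `[C-:5]1=[O+:4][C@H]2[C@H]3O[C@@H]1[C@H]32` is the double bond between C5 and O4, within the five-membered ring; C5 now bears no hydrogen and a formal negative charge, and O4 bears a formal positive charge. At the saddle point C5, H5b and H5a form a ring of three atoms, and the bond C5-O4 lies outside it.

Both barriers are electronic energies in the gas phase, counted from the minimum at the reactant end of the path, on geometries from B3LYP-D3(BJ)/def2-SVP. 86.2 kcal/mol at B3LYP/def2-SVP, 85.5 kcal/mol at B3LYP-D3(BJ)/def2-SVP: this step's barrier moves by -0.7 kcal/mol between the two. The 75 steps of its class computed alike show -0.7 kcal/mol in the median for that change, eight of ten between -0.9 kcal/mol and -0.5 kcal/mol: this step lies inside that span. What to allow for on a next step of this class computed alike: 0.2 kcal/mol around the barrier at B3LYP/def2-SVP with the class's median added, as in eight of ten or more of these steps. For this step the sum is 85.5 kcal/mol and the barrier at B3LYP-D3(BJ)/def2-SVP 85.5 kcal/mol: 0.0 kcal/mol apart, within the allowance; with nothing added the two barriers lie 0.7 kcal/mol apart; this step is itself among the 75 steps counted.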